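Question: how high is the barrier of the step `C[CH2:5][OH:9].COC(=O)C[N:1]=[CH2:4]>>C[CH:5]=[O:9].COC(=O)C[NH:1][CH3:4]` at each level of theory applied to it, and what reaction energy goes with it?

Answer: two bonds form, H5-C4 and H9-N1, and two break, H5-C5 and O9-H9. Both hydrogens leave the alcohol and both land on the imine: H5 passes from carbon C5 to carbon C4, and H9 passes from oxygen O9 to nitrogen N1. With these two transfers, C5-O9 rises to a double bond and C4-N1 drops to a single bond. The methyl group on C5 is drawn alike on both sides, and so is the ester group, which is attached to N1 through a methylene group. The products are an aldehyde and a secondary amine. The step drawn here, read from left to right, is an uncatalysed transfer of two hydrogens from an alcohol to an imine.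

The saddle point and the minima on both sides were optimised at B3LYP-D3(BJ)/def2-SVP, and every other level in this answer is a single point on those structures. Three questions stand open. How high does the saddle point lie above the separated molecules? Where do the products lie against the reactants? How far do these two numbers differ from one level to another?

What follows is electronic energy at B3LYP-D3(BJ)/def2-SVP in the gas phase, with each barrier counted from the separated molecules, wherever nothing else is named. For the step as drawn, the calculation gives a 14.1 kcal/mol barrier at B3LYP-D3(BJ)/def2-SVP in the gas phase, in electronic energy, above the separated molecules. The step also carries a reaction energy of -13.8 kcal/mol at B3LYP-D3(BJ)/def2-SVP in the gas phase, in electronic energy, between the separate, relaxed molecules of the two sides.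

The next two levels pair one functional with two different basis sets. What do the single points at M06-2X/6-311+G(d,p) give? The barrier there is a 25.1 kcal/mol barrier at M06-2X/6-311+G(d,p)//B3LYP-D3(BJ)/def2-SVP in the gas phase, in electronic energy, above the separated molecules, and the step carries a reaction energy of -11.2 kcal/mol at M06-2X/6-311+G(d,p)//B3LYP-D3(BJ)/def2-SVP in the gas phase, in electronic energy, between the separate, relaxed molecules of the two sides. Going from B3LYP-D3(BJ)/def2-SVP to M06-2X/6-311+G(d,p)//B3LYP-D3(BJ)/def2-SVP, in electronic energy in the gas phase, raises the barrier, counted from the separated molecules, by 11.0 kcal/mol.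

What does the other basis set give for the same saddle point? The answer is a 25.4 kcal/mol barrier at M06-2X/def2-TZVP//B3LYP-D3(BJ)/def2-SVP in the gas phase, in electronic energy, above the separated molecules. The two sides of the step stand at a reaction energy of -11.1 kcal/mol at M06-2X/def2-TZVP//B3LYP-D3(BJ)/def2-SVP in the gas phase, in electronic energy, between the separate, relaxed molecules of the two sides. Going from B3LYP-D3(BJ)/def2-SVP to M06-2X/def2-TZVP//B3LYP-D3(BJ)/def2-SVP, in electronic energy in the gas phase, raises the barrier, counted from the separated molecules, by 11.3 kcal/mol.

Two levels remain, each with a further functional on the basis set of the geometry's own level. What does PBE0-D3(BJ)/def2-SVP assign to this saddle point? On those geometries the answer is a 12.7 kcal/mol barrier at PBE0-D3(BJ)/def2-SVP//B3LYP-D3(BJ)/def2-SVP in the gas phase, in electronic energy, above the separated molecules, and the two sides stand at a reaction energy of -14.5 kcal/mol at PBE0-D3(BJ)/def2-SVP//B3LYP-D3(BJ)/def2-SVP in the gas phase, in electronic energy, between the separate, relaxed molecules of the two sides. Going from B3LYP-D3(BJ)/def2-SVP to PBE0-D3(BJ)/def2-SVP//B3LYP-D3(BJ)/def2-SVP, in electronic energy in the gas phase, lowers the barrier, counted from the separated molecules, by 1.4 kcal/mol.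

On the same geometries, the remaining level yields an 18.8 kcal/mol barrier at ωB97X-D/def2-SVP//B3LYP-D3(BJ)/def2-SVP in the gas phase, in electronic energy, above the separated molecules. For the two sides of the step it gives a reaction energy of -14.9 kcal/mol at ωB97X-D/def2-SVP//B3LYP-D3(BJ)/def2-SVP in the gas phase, in electronic energy, between the separate, relaxed molecules of the two sides. Going from B3LYP-D3(BJ)/def2-SVP to ωB97X-D/def2-SVP//B3LYP-D3(BJ)/def2-SVP, in electronic energy in the gas phase, raises the barrier, counted from the separated molecules, by 4.7 kcal/mol.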